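`CO[C:1]([O:4][CH2:7][C:3](OC(C)=O)=[CH2:5])=[S:6]>>CO[C:1](=[O:4])[S:6][CH2:5][C:3](OC(C)=O)=[CH2:7]`

`CO[C:1]([O:4][CH2:7][C:3](c1ccccc1)=[CH2:5])=[S:6]>>CO[C:1](=[O:4])[S:6][CH2:5][C:3](c1ccccc1)=[CH2:7]`

The pair shown is made of two reactions of a single class: from left to right as drawn, a [3,3] rearrangement of an O-allylic thiono compound to the S-allylic thiolo compound, drawn as one step each time.

Both reactions share one reacting chain of six atoms, S6, C1, O4, C7, C3 and C5, with a methoxy group on C1. On the left-hand side stands the thiono compound: C1 carries a double bond to S6 and a single bond to O4, O4 is bonded to the methylene carbon C7, C7 to C3, and C3 carries a double bond to the terminal methylene carbon C5. On the right-hand side stands the thiolo compound: C1 carries a double bond to O4 and a single bond to S6, S6 is bonded to the methylene carbon C5, C5 to C3, and C3 carries a double bond to the terminal methylene carbon C7. The right-hand side has the new bond S6-C5, and O4-C7 is gone. C1-O4 rises to a double bond and S6-C1 drops to a single bond; C7-C3 rises to a double bond and C3-C5 drops to a single bond. The one group that is changed stands on C3: the acetoxy member has an acetoxy group there, bonded through an oxygen atom, and the phenyl member has a phenyl ring, bonded through a ring carbon. On each side, that group sits directly on C3, an atom whose bonds change.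

Reactants and products keep their gas-phase structures, and the solvent model is applied to these in a single-point calculation; what is compared throughout is the electronic reaction energy at B3LYP-D3(BJ)/def2-SVP; for both members the reaction energy is taken between the reactant and the product, each at its lowest located minimum, right-hand side less left-hand side; lower means more negative or less positive, and a lower member is named only where the two differ by more than 1.0 kcal/mol.

For the reaction energy in the gas phase the calculation returns -16.1 kcal/mol for the acetoxy member and -15.0 kcal/mol for the phenyl member; the two differ by 1.1 kcal/mol, with the acetoxy member the lower.

Taken in a conductor-like polarizable continuum model of toluene, the reaction energy is -15.9 kcal/mol in the acetoxy member's case and -14.7 kcal/mol in the phenyl member's: the acetoxy member is lower in reaction energy by 1.2 kcal/mol.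

The difference, the phenyl member's reaction energy less the acetoxy member's, is what a formal exchange would cost or give: the phenyl member's reaction forwards together with the acetoxy member's backwards.

From the gas phase to the conductor-like model of toluene, +0.2 kcal/mol is the shift of the acetoxy member's reaction energy and +0.3 kcal/mol that of the phenyl member's: the difference goes from +1.1 kcal/mol to +1.2 kcal/mol, a change of 0.1 kcal/mol.

Within the class (143 counted pairs from 121 reactions), 0.2 kcal/mol is the median size of a difference's change, 0.2 kcal/mol that of a reaction energy's shift; in eight pairs out of ten the change is 0.3 kcal/mol or less; a lower member can be named in the gas phase in 64 pairs: in the conductor-like model of toluene the same member is lower in 57, the other in none, and the call is too close in 7; this pair was itself counted.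

Looking ahead to the next pair of this class, carry the difference in the gas phase over unchanged; eight times out of ten the difference in the conductor-like model of toluene lies within 0.3 kcal/mol of that; of the 64 ranked pairs the ranking survives in 57; in this class one reaction energy alone shifts no more than a difference changes: 0.2 kcal/mol against 0.2 kcal/mol in the median; agreement between the two settings is counted; the accuracy of the continuum model is a separate matter.

This pair: a change of 0.1 kcal/mol in the difference, within the 0.3 kcal/mol that covers eight pairs in ten; the ranking is the same both times: the acetoxy member lies lower in the gas phase and in the conductor-like model of toluene.

How often such an estimate holds was counted on some computed cases of the class; for further cases it may hold less often.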